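`CC[CH:2]=[N+:8]=[N-:4].CN(C)C(=O)C[C:6]#[CH:9]>>CC[C@H:2]1[N:8]=[N:4][C:6](CC(=O)N(C)C)=[CH:9]1`

`[CH2:2]=[N+:8]=[N-:4].CN(C)C(=O)C[C:6]#[CH:9]>>CN(C)C(=O)C[C:6]1=[CH:9][CH2:2][N:8]=[N:4]1`

Taken from left to right as drawn, each of the two reactions is a 1,3-dipolar cycloaddition of a diazo compound to an alkyne.

The ethyl member and the hydrogen member differ at a single position: the ethyl group on C2 of the ethyl member is a hydrogen atom in the hydrogen member. On the left-hand side of each reaction stand two separate molecules. One is the diazo compound, an open chain of C2, N8 and N4 in which N8 bears a formal positive charge and N4 a formal negative charge. The other is the alkyne, the same in both members: C9 is its terminal carbon, and C6 bears a methylene linked to the dimethylamide group. On the right-hand side stands one molecule, with a five-membered ring of C2, N8, N4, C6 and C9. Two bonds are new there: C2-C9 forms between the carbon end of the diazo compound and the terminal alkyne carbon, and N4-C6 forms between its terminal nitrogen and the inner alkyne carbon. No bond is gone. C2-N8 drops to a single bond, and C9-C6, a triple bond on the left-hand side, is a double bond on the right-hand side. The ring bears neither formal charge. The changed group stands directly on an atom whose bonds change, on both sides: C2 bears the ethyl group and a hydrogen in the ethyl member, two hydrogens in the hydrogen member, and on the right-hand side it is the ring carbon bonded to N8 and C9.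

Two reaction energies within 1.0 kcal/mol of each other are too close to call; otherwise the more negative one is named as the lower; only the level changes; the reaction energies stay electronic and in the gas phase; structures are not part of the comparison: reactants and products are those optimised at B3LYP-D3(BJ)/def2-SVP for both levels; a reaction energy is, for both members, the difference between the separate, relaxed molecules of the two sides, left-hand side subtracted from right-hand side.

At B3LYP/def2-SVP, -52.7 kcal/mol is computed as the reaction energy of the ethyl member, -52.4 kcal/mol as that of the hydrogen member: a difference of 0.3 kcal/mol, too close to call.

The ethyl member has a reaction energy of -59.1 kcal/mol at B3LYP-D3(BJ)/def2-SVP, the hydrogen member one of -57.5 kcal/mol; the two differ by 1.6 kcal/mol, with the ethyl member the lower.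

The difference, the hydrogen member's reaction energy less the ethyl member's, is what a formal exchange would cost or give: the hydrogen member's reaction forwards together with the ethyl member's backwards.

From B3LYP/def2-SVP to B3LYP-D3(BJ)/def2-SVP, -6.4 kcal/mol is the shift of the ethyl member's reaction energy and -5.1 kcal/mol that of the hydrogen member's; that takes the difference from +0.3 kcal/mol to +1.6 kcal/mol: a change of 1.3 kcal/mol.

For this class the count runs over 329 pairs, which draw on 315 reactions: a pair's difference changes by a median of 0.7 kcal/mol, against 6.8 kcal/mol for a reaction energy alone, both as sizes; in eight pairs out of ten the change is 1.7 kcal/mol or less; 241 pairs can be ranked at B3LYP/def2-SVP, and at B3LYP-D3(BJ)/def2-SVP the ranking is unchanged in 218, reversed in 5 and lost, as too close, in 18; the pairs counted for the class include this pair.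

Looking ahead to the next pair of this class, estimate the difference at B3LYP-D3(BJ)/def2-SVP by the one at B3LYP/def2-SVP; eight times out of ten the two lie within 1.7 kcal/mol; the lower member stays the lower in 218 of 241 pairs that can be ranked; single reaction energies are shifted at least twice as much, 6.8 kcal/mol against 0.7 kcal/mol in the median; what is measured is the change of level, not the error of either level.

The rule, applied to this pair, misses by 1.3 kcal/mol, within the 1.7 kcal/mol allowed; no ranking can be given at B3LYP/def2-SVP; at B3LYP-D3(BJ)/def2-SVP the ethyl member is the lower.

How often such an estimate holds was counted on some computed cases of the class; for further cases it may hold less often.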